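How high is the barrier for this loss of carbon dioxide, and how far does the number depend on the level of theory?

Start with the bonds in `O=[C:7]1[C@@H:6]2[C@@H](c3ccsc3)C[C@@H:8]([CH:5]=[CH:2]2)[O:1]1>>O=[C:7]=[O:1].c1cc([C@H]2C[CH:8]=[CH:5][CH:2]=[CH:6]2)cs1`. Two bonds break, C6-C7 and C8-O1, and no new pair of atoms becomes bonded. What is made is double-bond character: C6-C2 rises to a double bond, C5-C8 rises to a double bond, O1-C7 rises to a double bond, and C2-C5 drops to a single bond. The bridge of C7 and O1 leaves as `O=C=O`, and the carbon ring with its thienyl group remains as `C1=CC[C@H](c2ccsc2)C=C1`. The step drawn here, read from left to right, is a retro-Diels-Alder loss of carbon dioxide from the bicyclic adduct of a 2-pyrone and an alkene.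

The saddle point of this step and the minima on both sides were optimised at B3LYP-D3(BJ)/def2-SVP, and every other level here is a single point on those structures. How high is the barrier at the geometry's own level? What does each of the other levels give for it? And how far does each stand from the geometry's own level? The setting, unless another is named: electronic energy, B3LYP-D3(BJ)/def2-SVP, the gas phase; a barrier is measured from the reactant at its lowest located minimum.

At the level of the geometry, the calculation arrives at a barrier of 31.5 kcal/mol at B3LYP-D3(BJ)/def2-SVP in the gas phase, in electronic energy, above the reactant at its lowest located minimum. The first single point gives a barrier of 31.8 kcal/mol at B3LYP/def2-SVP//B3LYP-D3(BJ)/def2-SVP in the gas phase, in electronic energy, above the reactant at its lowest located minimum. A different functional and basis set come out at a barrier of 38.3 kcal/mol at M06-2X/6-311+G(d,p)//B3LYP-D3(BJ)/def2-SVP in the gas phase, in electronic energy, above the reactant at its lowest located minimum. A third functional on that basis set gives a barrier of 35.4 kcal/mol at ωB97X-D/6-311+G(d,p)//B3LYP-D3(BJ)/def2-SVP in the gas phase, in electronic energy, above the reactant at its lowest located minimum. The final single point, with a basis set of its own, gives a barrier of 38.3 kcal/mol at ωB97M-V/def2-TZVP//B3LYP-D3(BJ)/def2-SVP in the gas phase, in electronic energy, above the reactant at its lowest located minimum.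

Now the reaction energies, in the order of the barriers. The geometry's own level has a reaction energy of -3.1 kcal/mol at B3LYP-D3(BJ)/def2-SVP in the gas phase, in electronic energy, between the separate, relaxed molecules of the two sides, and the first single point has a reaction energy of -8.7 kcal/mol at B3LYP/def2-SVP//B3LYP-D3(BJ)/def2-SVP in the gas phase, in electronic energy, between the separate, relaxed molecules of the two sides. The next two levels give a reaction energy of -2.1 kcal/mol at M06-2X/6-311+G(d,p)//B3LYP-D3(BJ)/def2-SVP in the gas phase, in electronic energy, between the separate, relaxed molecules of the two sides and a reaction energy of -4.3 kcal/mol at ωB97X-D/6-311+G(d,p)//B3LYP-D3(BJ)/def2-SVP in the gas phase, in electronic energy, between the separate, relaxed molecules of the two sides. The final level stands at a reaction energy of -1.7 kcal/mol at ωB97M-V/def2-TZVP//B3LYP-D3(BJ)/def2-SVP in the gas phase, in electronic energy, between the separate, relaxed molecules of the two sides.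

What remains is the distance of each level from the geometry's own, and the dispersion term comes as a separate matter. At B3LYP-D3(BJ)/def2-SVP, in electronic energy, the D3(BJ) dispersion term moves the barrier, counted from the reactant at its lowest located minimum, by 0.3 kcal/mol, which counts as about the same. Then the other levels, in the order taken so far. For the first of them, with B3LYP-D3(BJ)/def2-SVP as the reference, M06-2X/6-311+G(d,p)//B3LYP-D3(BJ)/def2-SVP gives a barrier, counted from the reactant at its lowest located minimum, that is 6.8 kcal/mol higher, in electronic energy in the gas phase. For the next, with B3LYP-D3(BJ)/def2-SVP as the reference, ωB97X-D/6-311+G(d,p)//B3LYP-D3(BJ)/def2-SVP gives a barrier, counted from the reactant at its lowest located minimum, that is 3.9 kcal/mol higher, in electronic energy in the gas phase. For the final one, with B3LYP-D3(BJ)/def2-SVP as the reference, ωB97M-V/def2-TZVP//B3LYP-D3(BJ)/def2-SVP gives a barrier, counted from the reactant at its lowest located minimum, that is 6.8 kcal/mol higher, in electronic energy in the gas phase.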